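On seeing `C[C:1](C)=[N+:7]=[N-:5].c1cc(C[C:9]#[CH:4])co1>>C[C:1]1(C)[N:7]=[N:5][CH:4]=[C:9]1Cc1ccoc1`, the forecaster thought of C1 as the nucleophilic end of the diazo group. As drawn, from left to right, this step is a 1,3-dipolar cycloaddition of a diazo compound to an alkyne. Partner A is `C[C:1](C)=[N+:7]=[N-:5]`, which bears C1, N5 and N7, and partner B is `[CH:4]#[C:9]Cc1ccoc1`, which bears C4 and C9.

In partner A, C1 carries two methyl groups and is joined to N7, which in turn is joined to the terminal N5. In partner B, C4 is the terminal carbon of the triple bond and bears its hydrogen, while C9 is the internal carbon and carries a methylene arm that leads to a furan ring. Two bonds form, C1-C9 and N5-C4. C1-N7 drops to a single bond, and the triple bond C9-C4 gives way to a double bond. The atoms C1, N7, N5, C4 and C9 thus close a five-membered ring. Both methyl groups stay on C1, and the methylene arm with its furan ring stays on C9, outside the new ring.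

The forecaster reasoned that the two methyl groups would make C1 a better donor. It reasoned that joining this substituted carbon to the substituted carbon C9 would cost energy against the other orientation, with C1 on the terminal carbon. The forecaster assumed that an alkyne free of electron-withdrawing groups would offer no strong electronic driving force. Both considerations should place the barrier above that of a simple diazoalkane adding to a small terminal alkyne. For the geometry, electronic preference alone should shorten C1-C9. The substitution at that bond should push it out again, and the forecaster concluded that the two forming bonds would end up of similar length. C1-C9 was thought to be slightly shorter than N5-C4. The forecaster judged that a heavy rearrangement of bonding in an exothermic reaction would put the transition state in the middle of the path.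

The energies of the calculation come next, and one convention covers them: energies are given in electronic energy with zero-point energy at ωB97M-V/def2-TZVP//B3LYP-D3(BJ)/def2-SVP in the gas phase and a barrier is counted from the complex of the two partners, unless something else is named. For the electronic structure, the charges are IAO charges and the bond orders are of Wiberg's kind, in the IAO basis, at B3LYP-D3(BJ)/def2-SVP. Along the path the bonds change in one stage, and its saddle point carries a single imaginary frequency of 434i cm-1. Of the stretching of the two forming bonds in the imaginary mode, C1-C9 makes up 57%.

A first measure of the climb is a barrier of 10.7 kcal/mol in electronic energy above the separated molecules at B3LYP-D3(BJ)/def2-SVP in the gas phase. The climb that concerns this step comes out as a barrier of 17.0 kcal/mol in electronic energy with zero-point energy above the complex of the two partners at ωB97M-V/def2-TZVP//B3LYP-D3(BJ)/def2-SVP in the gas phase. The blind forecast of 20.0 kcal/mol for the barrier in electronic energy with zero-point energy above the complex of the two partners at ωB97M-V/def2-TZVP//B3LYP-D3(BJ)/def2-SVP in the gas phase proved 3.0 kcal/mol too high.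

Where does the energy go at the saddle point? The electronic distortion energy of partner A at B3LYP-D3(BJ)/def2-SVP in the gas phase, 15.5 kcal/mol, is larger than that of partner B, 9.8 kcal/mol. Set against these costs is an electronic interaction energy of -14.5 kcal/mol between the two distorted partners at the transition state at B3LYP-D3(BJ)/def2-SVP in the gas phase. The frontier orbitals offer two pairings: the gap from the HOMO of partner A to the LUMO of partner B at B3LYP-D3(BJ)/def2-SVP, 5.5 eV, and the gap from the HOMO of partner B to the LUMO of partner A at B3LYP-D3(BJ)/def2-SVP, 5.4 eV, are about the same. Charge also moves between the molecules: partner A has given up 0.11 e of charge at the transition state, and partner B has taken up 0.11 e of charge at the transition state.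

The geometry of the ring in the making is the next question. The bond on the side of the methyl groups shows C1-C9 measuring 2.32 Å at the transition state. The forecast of 2.30 Å for C1-C9 proved 0.02 Å too short, which counts as a hit. Across the ring, the optimised structure has N5-C4 measuring 2.28 Å. The forecast of 2.38 Å for N5-C4 proved 0.10 Å too long, which counts as a hit. At the close of the path the computed structure shows C1-C9 measuring 1.51 Å at the product end of the path and N5-C4 measuring 1.43 Å. The step as a whole carries a -53.8 kcal/mol reaction energy in electronic energy with zero-point energy between the minima at the two ends of the path at ωB97M-V/def2-TZVP//B3LYP-D3(BJ)/def2-SVP in the gas phase.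

How far have the bonds come at the saddle point? The bond order of C1-C9 at the transition state, 0.27, and that of N5-C4, 0.26, are about the same. The bonds inherited from the two partners show a bond order of 1.28 for C1-N7 at the transition state, a bond order of 2.57 for C9-C4 and a bond order of 2.27 for N7-N5. C1-C9 stands at 27% of its change in bond order, and N5-C4 stands at 23% of its change in bond order. On average the two forming bonds stand at 25% of their change in bond order. The blind forecast that the transition state would be central does not hold: the saddle point is early.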